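`C[C:1]#[C:9]C.Clc1cccc([S:3][OH:4])c1`

Two bonds have to be made, C1-H4 and C9-S3, and one has to be broken, O4-H4, and the labelled drawing places them on these atoms: `C[C:1]#[C:9]C.Clc1cccc([S:3][OH:4])c1>>C/[CH:1]=[C:9](\C)[S@@:3](c1cccc(Cl)c1)=[O:4]`. As drawn, from left to right, this step is a syn addition of a sulfenic acid to an alkyne over five centres, giving the vinyl sulfoxide. On the left stand two separate molecules. The alkyne is a four-carbon chain with the triple bond C1-C9 in its middle and one methyl group on each of C1 and C9; neither alkyne carbon bears a hydrogen. The sulfenic acid has a chlorophenyl ring on S3, with the chlorine meta to the sulfur, and a hydroxyl group on S3, made up of O4 and H4. On the right stands one molecule. H4 passes from O4 to C1, where C1-H4 forms, and C9-S3 forms at the other alkyne carbon. C1 now carries its methyl group and the former H4, and C9 carries its methyl group and S3. C1-C9 is drawn as a double bond in the product, with the two methyl groups cis across it. S3 bears the chlorophenyl ring and a double bond to O4, and it is drawn with a defined configuration. Both levels are run on one set of geometries, from B3LYP-D3(BJ)/def2-SVP; a reaction energy is the difference between the separate, relaxed molecules of the two sides; all energies are electronic energies in the gas phase. From M06-2X/def2-TZVP to ωB97M-V/def2-TZVP this step's reaction energy goes from -23.0 kcal/mol to -27.1 kcal/mol, a shift of -4.1 kcal/mol. In this class, with 289 steps counted, the median shift is -2.9 kcal/mol and eight of ten fall between -3.4 kcal/mol and -2.6 kcal/mol; this step, one of those counted, lies under that span. Given a further step of the class, its reaction energy at M06-2X/def2-TZVP less 2.9 kcal/mol stands for the one at ωB97M-V/def2-TZVP, allowing 0.5 kcal/mol, as far as that span reaches from the median; the margin is on the shift between the two levels alone, not on how accurate either level is. This step by the rule: -23.0 kcal/mol less 2.9 kcal/mol comes to -25.9 kcal/mol; the calculation at ωB97M-V/def2-TZVP has -27.1 kcal/mol, a gap of 1.2 kcal/mol, outside the margin.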